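Start with what the forecaster could see, and what stayed hidden. On view were the two drawn structures, `NC[CH:2](O)[N+:4]#[C-:8]` and `NC[CH:2](O)[C:8]#[N:4]`, and the two bonds that change. No energy, no distance and no charge from any calculation was on view.

Read the drawing with me. C2 carries a hydroxyl group and an aminomethyl arm, and in the reactant it is attached to N4 of the isocyanide group. In the product C2 is attached to C8. C2-N4 breaks and C2-C8 forms, and the reacting atoms make a ring of three atoms at the transition state.

How did the reasoning go from there? The forecaster pictured C2 bridging N4 and C8 about evenly. It reasoned that C2 would carry positive character in that bridged arrangement. The forecaster thought that a lone pair of the hydroxyl oxygen could donate into C2, and that the aminomethyl arm should push electrons the same way. It expected the barrier to be somewhat below that of a plain alkyl case. Both changing bonds were expected to be stretched beyond ordinary single bonds, by nearly equal amounts. On the position of the saddle point, the forecaster argued that the energy released should shift it a little toward the reactant, but that the bridged geometry would lie midway. Its guess was therefore central.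

Now to the calculation, geometry before energy. What does C2-N4 look like as you set out? The optimised reactant has a C2-N4 distance of 1.44 Å at the reactant end of the path. At the saddle point you find a C2-N4 distance of 2.06 Å at the transition state. For this bond, the forecast of 1.82 Å for C2-N4 was 0.24 Å too short. And the other side of the ring? There the structure has a C2-C8 distance of 2.03 Å, on the way to a C2-C8 distance of 1.48 Å at the product end of the path. The blind forecast of 1.86 Å for C2-C8 at the transition state was 0.17 Å too short.

How far have the bonds come? A word on definitions: the charges are IAO charges and the bond orders are of Wiberg's kind, in the IAO basis, at B3LYP-D3(BJ)/def2-SVP. The saddle point shows C2-N4 with a bond order of 0.31 at the transition state and C2-C8 with a bond order of 0.37. In terms of progress, C2-N4 has made 69% of its change in bond order, while C2-C8 has made 34% of its change in bond order. Averaged, the two forming and breaking bonds have made 52% of their change in bond order on average. Where on the path does that put the structure? The blind forecast that the transition state would be central holds: the saddle point is central.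

That leaves the height of the climb. The convention comes before any energy: barriers are counted from the minimum at the reactant end of the path; unless something else is named they are given in electronic energy, in the gas phase, at ωB97M-V/def2-TZVP//B3LYP-D3(BJ)/def2-SVP. Between the two ends the calculation finds a -15.5 kcal/mol reaction energy in electronic energy between the minima at the two ends of the path at ωB97M-V/def2-TZVP//B3LYP-D3(BJ)/def2-SVP in the gas phase. Across the three methods, the barrier in electronic energy above the minimum at the reactant end of the path in the gas phase, always with the saddle point and the minima on both sides as optimised at B3LYP-D3(BJ)/def2-SVP, comes to 37.7 kcal/mol at B3LYP-D3(BJ)/def2-SVP, 36.0 kcal/mol at M06-2X/def2-TZVP and 34.4 kcal/mol at ωB97M-V/def2-TZVP. As for the barrier, the blind forecast of 36.0 kcal/mol for the barrier in electronic energy above the minimum at the reactant end of the path at ωB97M-V/def2-TZVP//B3LYP-D3(BJ)/def2-SVP in the gas phase was 1.6 kcal/mol too high, which counts as a hit.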